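The forecaster thought of selenium on seeing `CC(C)C/[CH:7]=[CH:4]/[CH2:6][Se@@:8](C)=[O:2]>>CC(C)C[C@@H:7]([CH:4]=[CH2:6])[O:2][Se:8]C`. The step drawn here, read from left to right, is a [2,3]-sigmatropic rearrangement of an allylic sulfoxide or selenoxide (the Mislow-Evans type). What does the drawing alone settle? Se8 is joined to C6, to O2 and to a methyl group. C7 carries the isobutyl chain and is doubly bonded to C4. C7-O2 forms and C6-Se8 breaks. C4-C6 rises to a double bond, while C7-C4 and Se8-O2 each drop to a single bond. The reacting atoms C6, C4, C7, O2 and Se8 form a ring of five atoms at the transition state. What the drawing leaves open is the height of the barrier, the two distances at the top and the place of the transition state along the path.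

The forecaster reasoned that a large, polarizable selenium would hold carbon in a long, weak bond. It assumed that the oxygen on selenium would be strongly polarized and nucleophilic. The forecaster argued that these features should make the rearrangement very facile. The product should lie lower in energy than the reactant, with a strong oxygen-selenium bond. For a step of that kind the forecaster expected a transition state resembling the reactant. The carbon-selenium bond should be stretched only moderately there, and the carbon-oxygen bond should be still long. The forecaster concluded that the transition state would be early, and it guessed a figure for the barrier and for each of the two distances.

Is there a single passage from reactant to product to measure at all? The path runs in one stage, across a transition state with a single imaginary frequency of 221i cm-1.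

What sits at the top of that passage? Take the breaking bond to begin with. The calculation opens with a C6-Se8 distance of 2.04 Å at the reactant end of the path and arrives at a C6-Se8 distance of 2.50 Å at the transition state. The forecast of 2.35 Å for C6-Se8 is 0.15 Å shorter than the calculated value and counts as a hit.

And the bond being made? The path ends on a C7-O2 distance of 1.44 Å at the product end of the path, and the optimised transition state has a C7-O2 distance of 2.14 Å at the transition state. The forecast of 2.10 Å for C7-O2 is 0.04 Å shorter than the calculated value and counts as a hit.

What does the climb to this structure cost? The convention has to be fixed beforehand: the level is ωB97M-V/def2-TZVP//B3LYP-D3(BJ)/def2-SVP in the gas phase, the energies are given in electronic energy and a barrier is counted from the reactant at its lowest located minimum, unless something else is named. How much of the answer hangs on the method? With the saddle point and the minima on both sides kept as optimised at B3LYP-D3(BJ)/def2-SVP, the barrier in electronic energy above the reactant at its lowest located minimum in the gas phase comes to 8.8 kcal/mol at B3LYP-D3(BJ)/def2-SVP, 9.1 kcal/mol at B3LYP/6-31G(d), 8.5 kcal/mol at B3LYP-D3(BJ)/6-31G(d), 10.6 kcal/mol at B3LYP-D3(BJ)/def2-TZVP and 15.8 kcal/mol at ωB97M-V/def2-TZVP. The blind forecast of 16.0 kcal/mol for the barrier in electronic energy above the reactant at its lowest located minimum at ωB97M-V/def2-TZVP//B3LYP-D3(BJ)/def2-SVP in the gas phase lies 0.2 kcal/mol over the calculated value and counts as a hit.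

How far have the bonds travelled at that point? By bond order is meant the Wiberg bond order in the IAO basis, by charge the IAO charge, at B3LYP-D3(BJ)/def2-SVP. The transition state has C7-O2 with a bond order of 0.31 at the transition state and C6-Se8 with a bond order of 0.41. The remaining bonds of the ring appear as C4-C6 with a bond order of 1.43, C7-C4 with a bond order of 1.47 and Se8-O2 with a bond order of 1.16.

Has charge moved by then? Selenium carries Se8 with a charge of 1.07 e at the reactant end of the path and then Se8 with a charge of 0.75 e at the transition state. Oxygen carries O2 with a charge of -0.86 e at the reactant end of the path and then O2 with a charge of -0.74 e at the transition state.

What remains is the share of the change already made. C7-O2 has covered 30% of the way to its product bond order, and C6-Se8 has covered 47% of the way to its product bond order. The two forming and breaking bonds have made 39% of their change in bond order on average. As to the place of the transition state along the path, the blind forecast that the transition state would be early holds: this is an early transition state.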